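`C[C:7]1(C)[CH:6]=[CH:2][C:5](c2ccccc2F)=[CH:3][S:4]1`

Two methyl groups sit on C7, the saturated carbon of the ring in `C[C:7]1(C)[CH:6]=[CH:2][C:5](c2ccccc2F)=[CH:3][S:4]1>>C[C:7](C)=[CH:6]/[CH:2]=[C:5](/c1ccccc1F)[CH:3]=[S:4]`, and S4 is bonded directly to that carbon. The four bonds of C7 go to the two methyl groups, to S4 and to C6, and it carries no hydrogen. The other neighbour of S4 is C3, which bears one hydrogen and is double-bonded to C5. C5 bears a phenyl ring with fluorine on the carbon next to the point of attachment, and it carries no hydrogen.

As drawn, from left to right, this step is a six-electron ring opening of a 2H-thiopyran, in which the bond from sulfur to the saturated ring carbon breaks, to an open-chain thiocarbonyl compound with a cis middle double bond.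

The six ring atoms of the reactant are S4, C3, C5, C2, C6 and C7. Its two double bonds, C5-C3 and C6-C2, are linked by the single bond C2-C5, and C2 and C6 each bear one hydrogen. S4 has no substituent beyond its two ring neighbours. S4-C7 breaks, and this opens the ring. S4-C3 rises to a double bond. C7-C6 rises to a double bond, and C2-C5 rises to a double bond. C6-C2 drops to a single bond, and C5-C3 drops to a single bond. The product is an open chain, with S4 bound to C3 alone at one end and C7, now a doubly bonded carbon with its two methyl groups, at the other.

One level throughout, B3LYP-D3(BJ)/def2-SVP, gas phase, geometries and harmonic frequencies included; in this class one molecule passes through the saddle point; each barrier is taken from the reactant at its lowest located minimum. A barrier with zero-point energy is the electronic barrier plus the change in the energy that vibrations retain at absolute zero. This step's barrier is 24.0 kcal/mol in electronic energy and 22.3 kcal/mol with zero-point energy: a correction of -1.7 kcal/mol. -1.4 kcal/mol is the median correction over 53 of the class's steps, and -1.5 kcal/mol to -1.2 kcal/mol holds four in five of them; the step told here lies under that range. An estimate for a further step of the class: its electronic barrier with 1.4 kcal/mol taken off, give or take 0.2 kcal/mol; at least four counted steps in five bear that out. Here: 24.0 kcal/mol less 1.4 kcal/mol leaves 22.6 kcal/mol, against 22.3 kcal/mol computed: 0.3 kcal/mol apart, outside the margin. On the same geometries the more reliable ωB97M-V/def2-TZVP gives this step an electronic barrier of 31.7 kcal/mol.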